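`CC1(C)C=C(n2ccccc2=O)c2cc(Cl)c(Cl)cc2[C:4]1=[O:3].[FeH2:9]<-1<-2(<-[P:7](CC[NH:8]1CC[P:6]2(C)C)(C)C)<-[C-]#[O+]>>CC1(C)C=C(n2ccccc2=O)c2cc(Cl)c(Cl)cc2[C@H:4]1[O-:3].[FeH+:9]<-1<-2(<-[P:6](C)(CC[NH:8]1CC[P:7]2(C)C)C)<-[C-]#[O+]`

Start at the far end of the organic partner, at the pyridone ring, whose carbonyl carbon sits next to its nitrogen. That nitrogen is bonded to an alkene carbon of a six-membered carbocycle. Fused to this carbocycle is a benzene ring with chlorine atoms on neighbouring carbons. Follow the alkene on to the carbon with two methyl groups, and the next atom is the ketone carbon C4, doubly bonded to O3. Cross over to the other partner and you arrive at Fe9, which holds the hydrogens H9a and H9b. Both geometries and energies come from OrbMol v2 (a neural network potential). The ligands of Fe9 at the start include carbon monoxide and an amine pincer with two dimethylphosphino arms. An arrow in the drawing is a bond whose two electrons come from the ligand. Two-carbon bridges run from N8 to P6 and to P7, and N8 also carries H8. What happens here is the shift of a hydride from a pincer complex of iron to a carbonyl group, as far as the ion pair. Which atoms change partners? By the drawing, C4-H9a forms, and Fe9-H9a breaks. In the end drawing C4 is a stereocentre with a single bond to the negatively charged O3, and Fe9 carries a positive charge, with H9b still on it.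

Now for what the drawing leaves open. Do the partners begin apart? The two molecules lie together as a single complex at the start. Which spin state does the iron complex have? The complex was taken as a singlet throughout. What happens to O3 in the final form? The step ends at an ion pair, in which O3 is held by H8 on N8. Does H9a part from Fe9 completely? The drawing omits it, but at the end H9a is still held by Fe9 as well.

On to the shape at the three points. No bond lengths are given for the start and the end, as too few were checked. How far has H9a travelled on its way over? C4-H9a is 1.62 Å at the top of the barrier, and Fe9-H9a is 1.65 Å at the top of the barrier. What are O3 and H8 doing? At the top of the barrier O3···H8 stands at 2.09 Å, and N8-H8 is 1.03 Å at the top of the barrier. What about the old carbonyl? At the top of the barrier O3-C4 measures 1.25 Å. And the iron core? At the top of the barrier Fe9-H9b reads 1.54 Å, and Fe9-N8 reads 2.08 Å at the top of the barrier. Fe9-P7 is 2.22 Å at the top of the barrier, and Fe9-P6 is 2.19 Å at the top of the barrier.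

Last, the energies. OrbMol v2 was fitted to ωB97M-V/def2-TZVPD; a small network taught at that level on similar steps corrected the electronic energies. Electronic energies contain no zero-point energy, and a hydrogen moves in this step. Gas-phase electronic energy is meant, measured from the starting minimum. The step has a barrier that comes to 7.0 kcal/mol. One conformer and arrangement of the partners was followed, and a lower one may exist. The step ends 3.8 kcal/mol above its start, and the ion pair faces a return barrier of 3.2 kcal/mol.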